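Groups at the reacting atoms, as drawn in `C/[CH:5]=[CH:6]/N.C[CH:1](C)[CH3:4]>>C[C:1](C)=[CH2:4].C[CH2:5][CH2:6]N`: a methyl group on C5, an amino group on C6, two methyl groups on C1, and three hydrogens on C4. Two carbon-hydrogen bonds form, two carbon-hydrogen bonds break, a carbon-carbon single bond becomes a double bond and a carbon-carbon double bond becomes a single bond: this step and the other members of its class, steps that start from two molecules, taken from a public data set and computed anew, share this pattern of bonds. In the steps of one class the same bonds change and the same ones share an atom; the members have at most 10 non-hydrogen atoms. The molecule `C/[CH:5]=[CH:6]/N` is an enamine: C5 and C6 share the double bond, drawn with the methyl group and the amino group trans across it, and each of these two carbons bears one hydrogen. The other molecule, `C[CH:1](C)[CH3:4]`, is isobutane. C1 is its central carbon and bears the single tertiary hydrogen, H1. C4 is one of its three methyl carbons, and H4 is one of the hydrogens on C4. C1-H1 breaks and H1-C6 forms, which places the tertiary hydrogen on the carbon with the amino group. C4-H4 breaks and H4-C5 forms, which places the methyl hydrogen on the carbon with the methyl group. C1-C4 rises to a double bond and C6-C5 drops to a single bond. At the saddle point the reacting atoms form a ring of six atoms. New in the products: `[CH2:4]=[C:1](C)C` has a double bond from C1, with its two methyl groups, to the methylene end C4, and `C[CH2:5][CH2:6]N` has two hydrogens each on C5 and C6. In this class two molecules meet at the saddle point; its barriers here are measured from the separated molecules, at B3LYP-D3(BJ)/def2-SVP, gas phase, on that level's own geometries and harmonic frequencies. No vibration is ever at rest; what all of them keep at absolute zero is the zero-point energy, and its change enters the barrier. For this step the calculation gives 48.0 kcal/mol in electronic energy and 44.7 kcal/mol with zero-point energy: its correction is -3.3 kcal/mol. Among 74 steps of this class the correction runs from -4.0 kcal/mol to -2.7 kcal/mol in four cases of five, with -3.3 kcal/mol as its median; the step told here lies inside that range. With 3.3 kcal/mol taken off, the electronic barrier met the barrier with zero-point energy within 0.7 kcal/mol in at least four of five counted steps; the same serves for a further step of the class. For this step the median correction gives 44.7 kcal/mol, the computed barrier 44.7 kcal/mol: a gap of 0.0 kcal/mol, inside the margin.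

How often such an estimate holds was counted on some computed cases of the class; for further cases it may hold less often.

With the geometries unchanged, a better level, ωB97M-V/def2-TZVP, gives this step an electronic barrier of 56.6 kcal/mol.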